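`C1COC([N+:4]([CH-:3][CH:2]=[CH2:8])=[CH2:9])O1`

How much of the new C9-C8 bond exists at the transition state of this step? Nothing can be said until the structures are read: `C1COC([N+:4]([CH-:3][CH:2]=[CH2:8])=[CH2:9])O1>>C1COC([N:4]2[CH:3]=[CH:2][CH2:8][CH2:9]2)O1`.

As drawn, from left to right, this step is a 1,5-electrocyclisation of a C-vinyl azomethine ylide.

On the left, N4 is formally positive and carries C9, a methylene end, by a double bond. N4 is also bonded to C3, the formally negative carbon, and C3 is bonded to C2, which is double-bonded to C8, the second methylene end. The remaining substituent on nitrogen is a five-membered ring with two oxygen atoms, attached through the carbon between them.

On the right, C9-C8 forms and a ring closes through N4, C3, C2, C8 and C9. In the same step, N4-C9 drops to a single bond, C2-C8 drops to a single bond and C3-C2 rises to a double bond. What has to be known? Do these changes run through one stretch of the path, or does the path break into parts? Along the path the bonds change in one stage.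

Before any bond or atom is judged, the terms need defining: bond orders are Wiberg bond orders in the IAO basis and charges are IAO charges, at B3LYP-D3(BJ)/def2-SVP.

Does charge move at either end on the way to the transition state? At one end, the optimised structures have a charge of -0.34 e on C9 at the reactant end of the path and a charge of -0.27 e on C9 at the transition state. The other end has a charge of -0.36 e on C8 at the reactant end of the path and a charge of -0.35 e on C8 at the transition state.

Is the structure at the top a genuine saddle point? It has a single imaginary frequency of 409i cm-1. How far apart do the two ends stand there? The geometry has a C9-C8 distance of 2.48 Å at the transition state, set against a C9-C8 distance of 1.54 Å at the product end of the path.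

Does that separation amount to a bond yet? The saddle point has a C9-C8 bond order of 0.44 at the transition state, and C9-C8 stands at 31% of its change in bond order. The bonds around it show a C3-C2 bond order of 1.50, an N4-C9 bond order of 1.28 and a C2-C8 bond order of 1.46.

Where, then, does this point lie between reactant and product? The transition state is early.

Only the energies remain to be checked, and they need their convention. What follows is electronic energy at ωB97M-V/def2-TZVP on geometries from B3LYP-D3(BJ)/def2-SVP in the gas phase wherever nothing else is named, with each barrier counted from the minimum at the reactant end of the path. How high is the climb? The calculation puts it at a barrier of 8.6 kcal/mol in electronic energy above the minimum at the reactant end of the path at ωB97M-V/def2-TZVP//B3LYP-D3(BJ)/def2-SVP in the gas phase. And where does the step end? The path closes with a -48.7 kcal/mol reaction energy in electronic energy between the minima at the two ends of the path at ωB97M-V/def2-TZVP//B3LYP-D3(BJ)/def2-SVP in the gas phase.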